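How high is the barrier of this step, now that I keep seeing several numbers quoted for one saddle point?

Start with what sits on the reacting atoms in `F/[CH:3]=[CH:6]/[CH:2]=[CH2:5].C[Si](C)(C)C[CH:8]=[O:9]>>C[Si](C)(C)C[C@@H:8]1[C@H:3](F)[CH:6]=[CH:2][CH2:5][O:9]1`. Fluorine sits on C3, which is one end of the diene, and C5 is the bare methylene end. C8 is the aldehyde carbon and carries the trimethylsilylmethyl group, and O9 is its oxygen. C3-C8 forms, and C5-O9 forms. C8-O9 drops to a single bond, C3-C6 and C2-C5 drop to single bonds, and C6-C2 rises to a double bond. The product holds a ring of six atoms.

The step drawn here, read from left to right, is a hetero-Diels-Alder reaction of a diene with a heterodienophile.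

The forecaster reasoned that an aldehyde was a reluctant partner without acid activation. It thought the polar carbonyl pi bond was poorly matched to a hydrocarbon diene. The fluorine on C3 was thought to draw density from the terminus that must attack the carbonyl carbon. The forecaster reasoned that turning two pi bonds into two sigma bonds would release energy. It expected the oxygen-containing ring and the loss of the carbonyl pi bond to make the step less downhill than an all-carbon case.

To answer with a figure, note that here the level is ωB97M-V/def2-TZVP//B3LYP-D3(BJ)/def2-SVP in the gas phase, energies are told in electronic energy and a barrier is measured from the separated molecules, save where something else is named. The calculation gives a barrier of 28.4 kcal/mol at ωB97M-V/def2-TZVP//B3LYP-D3(BJ)/def2-SVP in the gas phase, in electronic energy, above the separated molecules. The blind forecast of 28.0 kcal/mol for the barrier in electronic energy above the separated molecules at ωB97M-V/def2-TZVP//B3LYP-D3(BJ)/def2-SVP in the gas phase proved 0.4 kcal/mol too low, which counts as a hit.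

Now walk through the kinds of energy for that same saddle point. With zero-point energy included, the count is a barrier of 30.4 kcal/mol at ωB97M-V/def2-TZVP//B3LYP-D3(BJ)/def2-SVP in the gas phase, in electronic energy with zero-point energy, above the separated molecules. Enthalpy comes next, with a barrier of 29.3 kcal/mol at ωB97M-V/def2-TZVP//B3LYP-D3(BJ)/def2-SVP in the gas phase, in enthalpy, above the separated molecules. Free energy follows, and the harmonic treatment yields a barrier of 43.8 kcal/mol at ωB97M-V/def2-TZVP//B3LYP-D3(BJ)/def2-SVP in the gas phase, in free energy (harmonic, 1 atm), above the separated molecules. Treating the low modes after Grimme gives a barrier of 44.5 kcal/mol at ωB97M-V/def2-TZVP//B3LYP-D3(BJ)/def2-SVP in the gas phase, in free energy (low modes after Grimme, 1 atm), above the separated molecules.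

The standard state of a free energy for dissolved molecules is the reference concentration at which every species is counted, here the molar one. On that footing the harmonic treatment yields a barrier of 41.9 kcal/mol at ωB97M-V/def2-TZVP//B3LYP-D3(BJ)/def2-SVP in the gas phase, in free energy (harmonic, 1 M), above the separated molecules. The low-mode treatment then gives a barrier of 42.6 kcal/mol at ωB97M-V/def2-TZVP//B3LYP-D3(BJ)/def2-SVP in the gas phase, in free energy (low modes after Grimme, 1 M), above the separated molecules.

Where does the count begin? The two partners also form a complex, and that minimum at the reactant end of the path is a starting point of its own. From it the calculation has a barrier of 31.0 kcal/mol at ωB97M-V/def2-TZVP//B3LYP-D3(BJ)/def2-SVP in the gas phase, in electronic energy, above the complex of the two partners. The same complex, in molar free energy, gives a barrier of 35.7 kcal/mol at ωB97M-V/def2-TZVP//B3LYP-D3(BJ)/def2-SVP in the gas phase, in free energy (harmonic, 1 M), above the complex of the two partners.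

And where does the step lead? The step has a -23.8 kcal/mol reaction energy at ωB97M-V/def2-TZVP//B3LYP-D3(BJ)/def2-SVP in the gas phase, in electronic energy, between the separate, relaxed molecules of the two sides. The blind forecast of -15.0 kcal/mol for the reaction energy in electronic energy between the separate, relaxed molecules of the two sides at ωB97M-V/def2-TZVP//B3LYP-D3(BJ)/def2-SVP in the gas phase proved 8.8 kcal/mol too high. The path has a -21.2 kcal/mol reaction energy at ωB97M-V/def2-TZVP//B3LYP-D3(BJ)/def2-SVP in the gas phase, in electronic energy, between the minima at the two ends of the path. The same path also has a -18.4 kcal/mol reaction energy at B3LYP-D3(BJ)/def2-SVP in the gas phase, in electronic energy, between the minima at the two ends of the path.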